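What sits on the reacting atoms before anything moves? The step is drawn as `[CH2:8]=[N+:6]=[N-:5].C[C:1]#[C:3]c1ccc([N+](=O)[O-])cc1>>C[C:1]1=[C:3](c2ccc([N+](=O)[O-])cc2)[N:5]=[N:6][CH2:8]1`. C1 bears a methyl group and C3 a para-nitrophenyl ring, and the two carbons are joined by a triple bond. C8 is a methylene end bonded to N6, and N6 is bonded to the terminal N5.

The step drawn here, read from left to right, is a 1,3-dipolar cycloaddition of a diazo compound to an alkyne. Partner A is `[CH2:8]=[N+:6]=[N-:5]`, which bears N5, N6 and C8, and partner B is `C[C:1]#[C:3]c1ccc([N+](=O)[O-])cc1`, which bears C1 and C3.

Which bonds have to change? C8-C1 forms and N5-C3 forms. C8-N6 is drawn double on the left and single on the right, and C1-C3 is drawn triple on the left and double on the right. The drawn product holds a ring of five atoms.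

The drawing leaves the pace of each new bond open, and any talk of pace needs a yardstick: the bond orders are of Wiberg's kind, in the IAO basis and the charges are IAO charges, at B3LYP-D3(BJ)/def2-SVP.

What could be argued from the structures alone? The forecaster reasoned that C8 should carry the largest coefficient of the highest occupied orbital of partner A. It reasoned that the nitrophenyl group should place the larger coefficient of the lowest empty orbital of partner B on C1. The forecaster concluded that C8-C1 should be further along than N5-C3 at the transition state. The forecaster expected N5-C3 to stay the longer of the two distances, with the nitro group widening the gap. The forecaster judged that the methyl group on C1 should leave that order standing. For the barrier, the forecaster reasoned that substitution at both ends of the triple bond should reduce the reactivity, and that the nitro group should lower the acceptor orbital and compensate in part.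

So what does the saddle point look like? The optimised structure has lengths of 2.14 Å for C8-C1 and 2.53 Å for N5-C3 at the transition state. The forecast of 2.25 Å for C8-C1 is 0.11 Å longer than the calculated value and counts as a hit. At the nitrogen end, the forecast of 2.50 Å for N5-C3 is 0.03 Å shorter than the calculated value and counts as a hit. Is this a genuine saddle point? The structure has a single imaginary frequency of 440i cm-1. And what distances must the new bonds reach? The ring itself has a C8-C1 distance of 1.49 Å at the product end of the path and an N5-C3 distance of 1.44 Å.

Distances alone can mislead, so how far has each bond come? C8-C1 has made 34% of its change in bond order at the transition state, and N5-C3 has made 16% of its change in bond order. Along the path N5-C3 lags behind C8-C1. As to the two new bonds, the blind forecast that C8-C1 would be further along than N5-C3 at the transition state holds: at the transition state, C8-C1 is further along than N5-C3. Where on the path does this point lie? The two forming bonds have made 25% of their change in bond order on average at the transition state, and the transition state is early. Does the path stop at an intermediate on the way? The path has a single stage.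

Which partner gives electrons? Partner A has given up 0.16 e of charge at the transition state. The orbitals deserve a check as well: the gap from the HOMO of partner B to the LUMO of partner A at B3LYP-D3(BJ)/def2-SVP, 5.5 eV, is larger than the gap from the HOMO of partner A to the LUMO of partner B at B3LYP-D3(BJ)/def2-SVP, 3.5 eV.

How high is the climb? Here the level is ωB97M-V/def2-TZVP//B3LYP-D3(BJ)/def2-SVP in the gas phase, energies are told in electronic energy with zero-point energy and a barrier is measured from the separated molecules, save where something else is named. The climb comes out as a barrier of 19.3 kcal/mol above the separated molecules, in electronic energy with zero-point energy at ωB97M-V/def2-TZVP//B3LYP-D3(BJ)/def2-SVP in the gas phase. The blind forecast of 14.0 kcal/mol for the barrier in electronic energy with zero-point energy above the separated molecules at ωB97M-V/def2-TZVP//B3LYP-D3(BJ)/def2-SVP in the gas phase lies 5.3 kcal/mol under the calculated value.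

What does it cost to bend each partner into shape, and what comes back? The 14.6 kcal/mol of electronic energy to distort partner A, the 11.0 kcal/mol of electronic energy to distort partner B and the electronic interaction energy of -11.9 kcal/mol between them add up to the barrier of 13.7 kcal/mol in electronic energy above the separated molecules at B3LYP-D3(BJ)/def2-SVP in the gas phase.

Where does the step end? The calculation closes the path with a -49.7 kcal/mol reaction energy between the separate, relaxed molecules of the two sides, in electronic energy with zero-point energy at ωB97M-V/def2-TZVP//B3LYP-D3(BJ)/def2-SVP in the gas phase.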